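In the reaction `CC(=O)[C@:4](C)([CH3:1])[N+:2](C)(C)[O-:3]>>CC(=O)[C:4](C)=[CH2:1].C[N:2](C)[OH:3]`, N2 is a quaternary nitrogen: it carries two methyl groups, the oxygen O3 and the carbon C4, and as drawn it bears a positive formal charge while O3 bears a negative one. C4, the carbon next to N2, has no hydrogen of its own: its other three substituents are an acetyl group, a plain methyl group and the methyl carbon C1. C1 carries three hydrogens, of which H1 is the one that moves. Read along the skeleton, the atoms run O3, N2, C4, C1, H1, with O3 and H1 at the two ends of that chain. On the right of the arrow this chain has come apart into two neutral molecules. One is the hydroxylamine `C[N:2](C)[OH:3]`, in which O3 holds the former H1 and N2 has three single bonds and no formal charge. The other is the ketone `[CH2:1]=[C:4](C)C(C)=O`, in which C1 and C4 are joined by a double bond that stands next to the carbonyl group of the acetyl group. Four bonds are at stake. H1-C1 breaks and H1-O3 forms, which hands the hydrogen from carbon to oxygen. C4-N2 breaks as well, which takes the nitrogen off the carbon skeleton, and C1-C4 rises to a double bond. The acetyl group is drawn alike on both sides, as are the two methyl groups on N2 and the methyl group on C4. The formal charges of N2 and O3 are gone on the product side, and no new ones appear. All of this is one reaction step, and in its transition state the acetyl carbonyl group lies s-trans to the forming C1-C4 double bond. How high is the barrier of this step?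

Energies are electronic, at B3LYP-D3(BJ)/def2-SVP; the barrier is counted from the minimum at the reactant end of the path; each number in a solvent rests on single points at the gas-phase geometries and is set against the gas phase; 0.5 kcal/mol or less counts as about the same. The calculation gives this step a barrier of 11.6 kcal/mol in the gas phase. The conductor-like model raises the barrier by 3.3 kcal/mol in acetonitrile and raises it by 1.8 kcal/mol in toluene. SMD raises the barrier by 2.6 kcal/mol in acetonitrile and raises it by 0.8 kcal/mol in toluene. The two continuum models part most for toluene: SMD gives a barrier 1.0 kcal/mol lower than the conductor-like model. By charge is meant the IAO charge. The named atoms are C1 and H1 of the reacting methyl group, C4 of the carbon skeleton, and N2 and O3 of the amine oxide group; at them H1-O3 forms, H1-C1 and C4-N2 break, and C1-C4 rises to a double bond. The named atoms bear 0.36 e less charge, whatever its sign, at the transition state than at the reactant end of the path. In every 100 steps computed alike whose named atoms bear over 0.10 e less charge, signs aside, at the transition state, acetonitrile in the conductor-like model lowers the barrier in 31, raises it in 32 and leaves it about the same in 37: this step belongs to the 32 with the higher barrier; in SMD acetonitrile raises this step's barrier. This step's gas-phase barrier is better taken from ωB97M-V/def2-TZVP, which on the same geometries gives 23.6 kcal/mol.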